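The groups at the reacting atoms can be read off the step as drawn: `CC[N+:9](=[CH2:3])[O-:1].CS(=O)(=O)/[N:8]=[CH:5]/C>>CC[N:9]1[CH2:3][N:8](S(C)(=O)=O)[C@@H:5](C)[O:1]1`. As drawn, from left to right, this step is a 1,3-dipolar cycloaddition of a nitrone to an imine.

The nitrone carries an ethyl group on N9, and this nitrogen holds the formal positive charge. N9 is doubly bonded to C3, a methylene end with two hydrogens and no other substituent, and singly bonded to O1, which holds the formal negative charge and bears nothing else. The imine is neutral. Its nitrogen, N8, carries a methanesulfonyl group through a nitrogen-sulfur bond, and its carbon, C5, carries a methyl group and one hydrogen. As drawn, the methyl group on C5 and the sulfonyl group on N8 stand trans across the N8-C5 double bond. The two molecules are joined at two places: the methylene carbon of the nitrone meets the sulfonyl-bearing nitrogen of the imine, and the nitrone oxygen meets the methyl-bearing carbon. Two bonds form, C3-N8 and O1-C5. C3-N9 drops to a single bond, and N8-C5 drops to a single bond. At the saddle point the reacting atoms form a ring of five atoms, and the shape is endo. The product is a neutral five-membered ring made up of N9, C3, N8, C5 and O1, with no formal charges. In it N9 bears the ethyl group, N8 bears the methanesulfonyl group, C3 is a methylene between two nitrogens, and C5, bonded to N8 and O1 and bearing methyl and hydrogen, is a stereocentre.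

The geometries come from B3LYP-D3(BJ)/def2-SVP; the barriers, electronic energies in the gas phase, count from the complex of the two partners. The two molecules first bind to a complex that lies 16.9 kcal/mol below them at B3LYP-D3(BJ)/def2-SVP; the saddle point lies above that complex and 8.5 kcal/mol below the separated molecules: hence the barriers here count from the complex. The depth of the complex is no sharp number here: in a double-zeta basis close partners borrow each other's basis functions, and that lowers both the complex and the transition state by a few kcal/mol against the separated molecules. 8.4 kcal/mol at B3LYP-D3(BJ)/def2-SVP, 11.0 kcal/mol at B3LYP-D3(BJ)/def2-TZVP: this step's barrier moves by +2.6 kcal/mol between the two. The 53 steps of its class computed alike show +2.4 kcal/mol in the median for that change, eight of ten between +1.5 kcal/mol and +2.9 kcal/mol: this step lies inside that span. Add the class's median to a barrier at B3LYP-D3(BJ)/def2-SVP: in eight of ten or more of these steps the sum lay within 0.9 kcal/mol of the barrier at B3LYP-D3(BJ)/def2-TZVP; on a next step of the class allow for as much. This step's own sum, 10.8 kcal/mol, misses its barrier at B3LYP-D3(BJ)/def2-TZVP by 0.2 kcal/mol: within the allowance; with nothing added the two barriers lie 2.6 kcal/mol apart; this step is one of the 53 steps counted.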